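Three bonds change in `Br[Si:3]Br.C[SiH3:1]>>C[SiH2:1][SiH:3](Br)Br`: Si3-Si1 forms, Si3-H1 forms, Si1-H1 breaks. The step drawn here, read from left to right, is an insertion of a silylene into the Si-H bond of a hydrosilane. The silylene in this step bears a hetero atom on its silicon.

Reading the structures for my own later use: on the left, Si3 carries two bromine atoms and nothing else, while Si1 carries a methyl group and three hydrogens, H1 among them. On the right, Si3 has four neighbours, namely the two bromine atoms, Si1 and the former H1, and Si1 keeps its methyl group and its other two hydrogens. So both new bonds end on Si3, and H1 changes silicon.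

The saddle point and the minima on both sides were optimised at B3LYP-D3(BJ)/def2-SVP, and each other level here is a single point on those geometries. Two questions to keep open. How high is this saddle point above the separated molecules, and how much does that number differ from level to level? And what energy lies between the two sides of the step at each level?

Convention for these notes: unless something else is named, an energy here is an electronic energy at B3LYP-D3(BJ)/def2-SVP in the gas phase, and a barrier is counted from the separated molecules.

Shifts come ahead of the barriers. For the first single point, going from B3LYP-D3(BJ)/def2-SVP to B3LYP-D3(BJ)/def2-TZVP//B3LYP-D3(BJ)/def2-SVP, in electronic energy in the gas phase, lowers the barrier, counted from the separated molecules, by 1.5 kcal/mol. For the second single point, going from B3LYP-D3(BJ)/def2-SVP to M06-2X/6-31G(d)//B3LYP-D3(BJ)/def2-SVP, in electronic energy in the gas phase, moves the barrier, counted from the separated molecules, by 0.0 kcal/mol, which counts as about the same. For the third, going from B3LYP-D3(BJ)/def2-SVP to M06-2X/def2-TZVP//B3LYP-D3(BJ)/def2-SVP, in electronic energy in the gas phase, lowers the barrier, counted from the separated molecules, by 1.8 kcal/mol. For the fourth, going from B3LYP-D3(BJ)/def2-SVP to PBE0-D3(BJ)/def2-TZVP//B3LYP-D3(BJ)/def2-SVP, in electronic energy in the gas phase, lowers the barrier, counted from the separated molecules, by 8.2 kcal/mol. For the fifth, going from B3LYP-D3(BJ)/def2-SVP to ωB97X-D/def2-TZVP//B3LYP-D3(BJ)/def2-SVP, in electronic energy in the gas phase, lowers the barrier, counted from the separated molecules, by 3.0 kcal/mol.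

Now for the barriers themselves, in the same order: on the geometries optimised at B3LYP-D3(BJ)/def2-SVP, the saddle point's and those of the minima on both sides, the barrier in electronic energy above the separated molecules in the gas phase comes to 15.3 kcal/mol at B3LYP-D3(BJ)/def2-SVP, 13.8 kcal/mol at B3LYP-D3(BJ)/def2-TZVP, 15.3 kcal/mol at M06-2X/6-31G(d), 13.5 kcal/mol at M06-2X/def2-TZVP, 7.1 kcal/mol at PBE0-D3(BJ)/def2-TZVP and 12.3 kcal/mol at ωB97X-D/def2-TZVP.

Then the product side, `C[SiH2][SiH](Br)Br`, set against the two separate reactants. The starting entry in my notes is a reaction energy in electronic energy between the separate, relaxed molecules of the two sides at B3LYP-D3(BJ)/def2-SVP in the gas phase that comes to -33.2 kcal/mol. Beside it goes a reaction energy in electronic energy between the separate, relaxed molecules of the two sides at B3LYP-D3(BJ)/def2-TZVP//B3LYP-D3(BJ)/def2-SVP in the gas phase that comes to -33.0 kcal/mol. Next come a reaction energy in electronic energy between the separate, relaxed molecules of the two sides at M06-2X/6-31G(d)//B3LYP-D3(BJ)/def2-SVP in the gas phase that comes to -33.5 kcal/mol and a reaction energy in electronic energy between the separate, relaxed molecules of the two sides at M06-2X/def2-TZVP//B3LYP-D3(BJ)/def2-SVP in the gas phase that comes to -32.9 kcal/mol. The remaining two entries are a reaction energy in electronic energy between the separate, relaxed molecules of the two sides at PBE0-D3(BJ)/def2-TZVP//B3LYP-D3(BJ)/def2-SVP in the gas phase that comes to -38.6 kcal/mol and a reaction energy in electronic energy between the separate, relaxed molecules of the two sides at ωB97X-D/def2-TZVP//B3LYP-D3(BJ)/def2-SVP in the gas phase that comes to -36.3 kcal/mol.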